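`O=[C:1]=[CH:2]F.CC(C(C)C)=[C:7]=[O:3]`

Which bonds have to be made and which given up among C2-C7, C1-O3, C2-C1 and C7-O3? The step is drawn as `O=[C:1]=[CH:2]F.CC(C(C)C)=[C:7]=[O:3]>>C/C(C(C)C)=[C:7]1/[C@H:2](F)[C:1](=O)[O:3]1`.

The step drawn here, read from left to right, is a [2+2] cycloaddition of two ketenes to a 4-alkylidene beta-lactone (the diketene type).

What stands on the left? Two ketenes. In the first, C1 carries a doubly bonded oxygen and a double bond to C2, and C2 carries a fluorine and a hydrogen. In the second, C7 carries a double bond to O3 and a double bond to a carbon that bears a methyl group and an isopropyl group.

What stands on the right? One molecule, with a four-membered ring in it.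

Which bonds are new? C2-C7 forms and joins the two ketenes carbon to carbon. C1-O3 forms and closes the ring through the oxygen of the second ketene.

Which double bonds are gone? C2-C1 drops to a single bond. C7-O3 drops to a single bond.

What has become of C2? It is a stereocentre in the product, drawn with one configuration, and it bears the fluorine, the hydrogen, C1 and C7.

Electronic energies in the gas phase are used throughout; reaction energies are differences between the separate, relaxed molecules of the two sides; one set of geometries, optimised at B3LYP-D3(BJ)/def2-SVP, serves both levels.

The reaction energy of this step is -41.6 kcal/mol at M06-2X/def2-TZVP, -43.2 kcal/mol at ωB97M-V/def2-TZVP: the reaction energy shifts by -1.6 kcal/mol.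

Over 134 counted steps of this class, the shift has a median of -1.9 kcal/mol, eight of ten from -2.5 kcal/mol to -1.3 kcal/mol; among those counted, this step lies inside that span.

For a further step in this class, its reaction energy at M06-2X/def2-TZVP less 1.9 kcal/mol stands for the one at ωB97M-V/def2-TZVP, with a margin of 0.6 kcal/mol (how far the span above reaches from its median); what the margin covers is the shift's spread among the counted steps, not the error of either level.

On this step: -41.6 kcal/mol less 1.9 kcal/mol gives -43.5 kcal/mol, against -43.2 kcal/mol at ωB97M-V/def2-TZVP; 0.3 kcal/mol apart, inside the margin.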